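How does this ring with four nitrogens take up the alkyne, and how high is the climb on the way?

Let us start with what is drawn: `C1COC([c:11]2[n:4][n:8][cH:9][n:10][n:5]2)O1.C[C:2]#[CH:6]>>C[C:2]1=[CH:6][C@:11]2(C3OCCO3)[N:4]=[N:8][C@H:9]1[N:10]=[N:5]2`. The six-membered ring of `[cH:9]1[n:8][n:4][c:11](C2OCCO2)[n:5][n:10]1` holds four nitrogens, N4, N8, N10 and N5, and two carbons, C11 and C9. C11 carries a dioxolane ring, attached through the carbon that stands between its two oxygens, while C9 carries a hydrogen. In `[CH:6]#[C:2]C` the triple bond joins C2, which bears the methyl group, to C6, which bears a hydrogen. Comparing the two sides of the arrow, two bonds form, C9-C2 and C11-C6. In the product as drawn, N8-N4, N10-N5 and C2-C6 are all double bonds. The step drawn here, read from left to right, is a Diels-Alder reaction of an azine with an alkyne.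

Now, what would one expect from these groups alone? The forecaster reasoned that the methyl group on C2 would push electron density toward C6. It reasoned that the dioxolane substituent would make C11 the more electrophilic ring carbon. It expected the best nucleophilic end to reach for the best electrophilic end, and it concluded that C11-C6 would change before C9-C2. It expected both bonds to form through a single transition state with no intermediate, in one stage. The forecaster thought that the alkyne would react reluctantly, and it guessed a figure for the barrier from that. It reasoned that bond formation would demand distortion of both partners, and it expected a central transition state.

Turning to the calculation, energies are given in electronic energy at B3LYP-D3(BJ)/def2-SVP in the gas phase and a barrier is counted from the complex of the two partners, unless something else is named. Bond orders are Wiberg bond orders in the IAO basis.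

Take the atom pairs C9-C2 and C11-C6, the two that must join. 1% of the way along the stretch of the path in which the bonds change, the electronic energy at B3LYP-D3(BJ)/def2-SVP in the gas phase lies 8.2 kcal/mol above the complex of the two partners; C9-C2 measures 2.69 Å (bond order 0.05), C11-C6 measures 2.54 Å (0.07).

Where does the transition state lie? The transition state lies at 43% of the stretch of the path in which the bonds change. The blind forecast that the transition state would be central does not hold: judged by how far the bond changes have come at the transition state, 31% on average (under 40% early, over 60% late), the transition state is early; the per cent of the stretch says where it lies on the way, which is another measure.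

How high does that saddle point stand? The calculation gives a barrier of 20.7 kcal/mol above the complex of the two partners, in electronic energy at ωB97M-V/def2-TZVP//B3LYP-D3(BJ)/def2-SVP in the gas phase. Beside it stands a barrier of 18.6 kcal/mol above the complex of the two partners, in electronic energy at B3LYP-D3(BJ)/def2-SVP in the gas phase. The blind forecast of 20.0 kcal/mol for the barrier in electronic energy above the complex of the two partners at B3LYP-D3(BJ)/def2-SVP in the gas phase turned out 1.4 kcal/mol too high, which counts as a hit.

How many stages does the path run in? The blind forecast that the path would run in one stage holds: the path runs in one stage.

And the sequence of C11-C6 and C9-C2 along the path? C11-C6 has made half of its change by 54% of the stretch of the path in which the bonds change, and C9-C2 has made half of its change by 58% of that stretch. The blind forecast that C11-C6 would change before C9-C2 along the path stays open: the calculation does not settle it.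

Now return to C9, C2, C11 and C6 once more. 49% of the way along the stretch of the path in which the bonds change, the electronic energy at B3LYP-D3(BJ)/def2-SVP in the gas phase lies 17.9 kcal/mol above the complex of the two partners; C9-C2 measures 2.15 Å (bond order 0.38), C11-C6 measures 2.06 Å (0.44). From the point at 49% of that stretch the energy has 51.4 kcal/mol yet to fall to the minimum at the product end of the path. The calculation finds a reaction energy that comes to -33.5 kcal/mol between the minima at the two ends of the path, in electronic energy at B3LYP-D3(BJ)/def2-SVP in the gas phase.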